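`ON[C:7]12N[N:3]1[CH:9]=[CH:8]2`

A: At the saddle point the reacting atoms C7 and N3 form a ring of three atoms with the bridging nitrogen, and it holds the bond that goes, C7-N3. The starting structure is `ON[C:7]12N[N:3]1[CH:9]=[CH:8]2`. C7 carries the hydroxyamino group and is bonded to both ring nitrogens and to C8.

B: And the end point?

A: `ON[c:7]1[nH][n:3][cH:9][cH:8]1`. C7-N3 breaks. What remains is a single five-membered ring, in which C7 keeps the nitrogen that bears hydrogen, and N3 stays bonded to C9.

B: Only one bond is cut, then, and none is made. The drawn double bonds move as well?

A: Yes. C7-C8 gains double-bond character. C9-C8 drops to a single bond. C9-N3 rises to a double bond.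

B: Before any energy I want the convention.

A: Here it is: energies are given in electronic energy at B3LYP-D3(BJ)/def2-SVP in the gas phase, unless something else is named, and a barrier is counted from the minimum at the reactant end of the path. The saddle point and both minima were optimised there, and every other level is a single point on those structures.

B: Then my questions. How high is the barrier for cutting C7-N3 at each level? How much energy is set free? By how much does each level shift the barrier?

A: Barriers come next, in the order of the names of the levels. As computed, keeping the structures of the saddle point and of the minima on both sides as B3LYP-D3(BJ)/def2-SVP gave them, the barrier in electronic energy above the minimum at the reactant end of the path in the gas phase is 5.4 kcal/mol at B3LYP-D3(BJ)/def2-SVP, 5.5 kcal/mol at B3LYP/def2-SVP, 8.6 kcal/mol at M06-2X/def2-TZVP and 8.1 kcal/mol at ωB97M-V/def2-TZVP.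

B: Now the reaction energies.

A: The geometry's own level yields a reaction energy in electronic energy between the minima at the two ends of the path at B3LYP-D3(BJ)/def2-SVP in the gas phase that comes to -85.7 kcal/mol. With the dispersion term left out, the calculation finds a reaction energy in electronic energy between the minima at the two ends of the path at B3LYP/def2-SVP//B3LYP-D3(BJ)/def2-SVP in the gas phase that comes to -85.6 kcal/mol. Next comes a reaction energy in electronic energy between the minima at the two ends of the path at M06-2X/def2-TZVP//B3LYP-D3(BJ)/def2-SVP in the gas phase that comes to -79.4 kcal/mol. The fourth value is a reaction energy in electronic energy between the minima at the two ends of the path at ωB97M-V/def2-TZVP//B3LYP-D3(BJ)/def2-SVP in the gas phase that comes to -78.9 kcal/mol.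

B: And the shifts of the barrier against the geometry's own level, in that order?

A: For the dispersion term, at B3LYP-D3(BJ)/def2-SVP, in electronic energy, the D3(BJ) dispersion term moves the barrier, counted from the minimum at the reactant end of the path, by 0.1 kcal/mol, which counts as about the same. Then, in electronic energy in the gas phase, the change from B3LYP-D3(BJ)/def2-SVP to M06-2X/def2-TZVP//B3LYP-D3(BJ)/def2-SVP raises the barrier, counted from the minimum at the reactant end of the path, by 3.2 kcal/mol. Finally, in electronic energy in the gas phase, the change from B3LYP-D3(BJ)/def2-SVP to ωB97M-V/def2-TZVP//B3LYP-D3(BJ)/def2-SVP raises the barrier, counted from the minimum at the reactant end of the path, by 2.7 kcal/mol.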